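`C/[N:2]=[CH:4]/[CH:5]=[C:7](/[N+](=O)[O-])[CH3:9]>>C[NH:2]/[CH:4]=[CH:5]\[C:7]([N+](=O)[O-])=[CH2:9]`

`C/[N:2]=[CH:4]/[CH:5]=[C:7](/C#N)[CH3:9]>>C[NH:2]/[CH:4]=[CH:5]\[C:7](C#N)=[CH2:9]`

The two reactions shown share their class: either one, taken from left to right as drawn, is a [1,5] sigmatropic shift of hydrogen from a methyl group, cis to the imine carbon and facing the lone pair of nitrogen, to the nitrogen of a 1-azadiene, giving a dienamine.

One change between the two structures: the group on C7, a nitro group in the nitro member and a cyano group in the cyano member. Left-hand side, both members: an azadiene chain running N2, C4, C5, C7, with C9 a methyl carbon on C7 that carries H9. Right-hand side, both members: a dienamine with the former H9 on N2 and C9 as a methylene end. Bond changes, the same for both members: the H9-N2 bond is new on the right-hand side, and the H9-C9 bond is gone. C4-N2 drops to a single bond, C5-C4 rises to a double bond, C7-C5 drops to a single bond, and C9-C7 rises to a double bond. On each side the changed group sits directly on C7, itself an atom whose bonds change, and next to C5 and C9.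

What is compared throughout is the electronic reaction energy in the gas phase; right-hand side less left-hand side, taken between the reactant and the product, each at its lowest located minimum: that is either member's reaction energy; the same structures, those optimised at B3LYP-D3(BJ)/def2-SVP, are used at both levels; two reaction energies within 1.0 kcal/mol of each other are too close to call; otherwise the more negative one is named as the lower.

At B3LYP-D3(BJ)/def2-SVP the nitro member shows a reaction energy of 2.7 kcal/mol, the cyano member one of 0.0 kcal/mol; the two differ by 2.7 kcal/mol, with the cyano member the lower.

The nitro member's reaction energy at B3LYP-D3(BJ)/def2-TZVP amounts to 4.8 kcal/mol, the cyano member's to 1.3 kcal/mol; the cyano member's reaction energy is the lower of the two, by 3.5 kcal/mol.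

The difference, the cyano member's reaction energy less the nitro member's, is what a formal exchange would cost or give: the cyano member's reaction forwards together with the nitro member's backwards.

Between B3LYP-D3(BJ)/def2-SVP and B3LYP-D3(BJ)/def2-TZVP the shifts in reaction energy are +2.1 kcal/mol for the nitro member, +1.3 kcal/mol for the cyano member; with its sign, the difference is -2.7 kcal/mol before and -3.5 kcal/mol after the change, 0.8 kcal/mol apart.

Within the class (161 counted pairs from 134 reactions), the median shift of a reaction energy is 0.4 kcal/mol in size, the median change of a difference 0.4 kcal/mol; eight in ten differences change by 1.1 kcal/mol or less; for the 106 pairs that can be ranked at B3LYP-D3(BJ)/def2-SVP, the ranking at B3LYP-D3(BJ)/def2-TZVP is the same in 95, reversed in none and too close to call in 11; this pair is one of the pairs counted for the class.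

Given a further pair from this class, take the difference at B3LYP-D3(BJ)/def2-TZVP to be its value at B3LYP-D3(BJ)/def2-SVP: within 1.1 kcal/mol of that value eight times out of ten; of the 106 ranked pairs the ranking survives in 95; for a single reaction energy the median shift, 0.4 kcal/mol, is not above the 0.4 kcal/mol by which a difference changes; agreement between the two settings is counted; the accuracy of either level is a separate matter.

This pair: a change of 0.8 kcal/mol in the difference, within the 1.1 kcal/mol that covers eight pairs in ten; and the cyano member keeps the lower reaction energy from B3LYP-D3(BJ)/def2-SVP to B3LYP-D3(BJ)/def2-TZVP.

How often such an estimate holds was counted on some computed cases of the class; for further cases it may hold less often.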